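`COC(=O)[N:8]=[N+:5]=[N-:2].CC(=O)N[CH:4]=[CH2:3]`

At the reactant end of the path lie two separate molecules. One is an azide: a chain of three nitrogens, N8, N5 and N2, in which N5 carries a formal positive charge and N2 a formal negative charge, while N8 holds a methoxycarbonyl group. The other is an alkene, with C3 as a methylene end and C4 joined to an amide nitrogen, which in turn carries an acetyl group and one hydrogen. The reaction as drawn is `COC(=O)[N:8]=[N+:5]=[N-:2].CC(=O)N[CH:4]=[CH2:3]>>COC(=O)[N:8]1[N:5]=[N:2][C@H:4](NC(C)=O)[CH2:3]1`. As drawn, from left to right, this step is a 1,3-dipolar cycloaddition of an azide to an alkene.

Setting the two sides of the drawing against each other gives the bonds to follow. N8-C3 forms, joining the nitrogen that holds the ester group to the methylene end of the alkene. N2-C4 forms, joining the terminal nitrogen to the carbon that bears the amide nitrogen. N8-N5 drops to a single bond, and C3-C4 drops to a single bond. The drawn product has a five-membered ring, which runs through N8, N5, N2, C4 and C3. N5 and N2 are joined by a double bond on both sides of the drawing, and the formal charges on these two atoms are gone from the product as drawn. The methoxycarbonyl group stays on N8, and the amide nitrogen stays on C4.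

The drawing leaves open what lies between its two ends: the height of the path and the place of its highest point. The part to follow is the stretch in which the bonds change. The setting, unless another is named: electronic energy, B3LYP-D3(BJ)/def2-SVP, the gas phase, with a barrier measured from the complex of the two partners. The bond orders are of Wiberg's kind, in the IAO basis.

How long are N8-C3 and N2-C4 at a point on the climb, and where does the energy stand there? In the calculation, 24% into the stretch of the path in which the bonds change, the electronic energy at B3LYP-D3(BJ)/def2-SVP in the gas phase stands at 22.5 kcal/mol above the complex of the two partners; N8-C3 is 2.28 Å long (bond order 0.16), N2-C4 is 2.47 Å long (0.14). The path has a single stage.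

Where does the transition state lie? The transition state lies at 44% of the stretch of the path in which the bonds change. How high is the path at that point? The calculation gives a barrier of 25.7 kcal/mol above the complex of the two partners, in electronic energy at B3LYP-D3(BJ)/def2-SVP in the gas phase. Beside it stands a barrier of 29.7 kcal/mol above the complex of the two partners, in electronic energy at ωB97M-V/def2-TZVP//B3LYP-D3(BJ)/def2-SVP in the gas phase. How far have the bond changes come at that saddle point? Judged by how far the bond changes have come at the transition state, 35% on average (under 40% early, over 60% late), the transition state is early; the per cent of the stretch says where it lies on the way, which is another measure.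

Beyond the saddle point, N8-C3 and N2-C4 are again the bonds to read. 50% into the stretch of the path in which the bonds change, the electronic energy at B3LYP-D3(BJ)/def2-SVP in the gas phase stands at 25.3 kcal/mol above the complex of the two partners; N8-C3 is 2.01 Å long (bond order 0.44), N2-C4 is 2.17 Å long (0.38). From the point at 50% of that stretch the energy has 40.7 kcal/mol yet to fall to the minimum at the product end of the path. The calculation puts the whole step at a reaction energy that comes to -15.4 kcal/mol between the minima at the two ends of the path, in electronic energy at B3LYP-D3(BJ)/def2-SVP in the gas phase.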